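A: I have these two molecules side by side. Which atoms join, and what happens to the bonds around them?

B: Start with the drawing, and with the groups on the reacting atoms: `CC(=O)O/[CH:9]=[CH:8]/[CH:2]=[CH2:4].C[C:5](c1ccccc1)=[S:1]>>CC(=O)O[C@H:9]1[CH:8]=[CH:2][CH2:4][C@:5](C)(c2ccccc2)[S:1]1`.

The step drawn here, read from left to right, is a hetero-Diels-Alder reaction of a diene with a thiocarbonyl compound.

The left side holds two molecules. One is an open chain of four carbons, running C9, C8, C2, C4, with C8-C9 and C4-C2 drawn as double bonds and C2-C8 as a single bond. At one end of the chain, C9 bears one hydrogen and an acetate group, attached through an oxygen atom. At the other end, C4 is a methylene carbon with two hydrogens and no substituent. The other molecule carries one carbon-sulfur double bond, C5-S1. C5 bears a methyl group and a phenyl group, and S1 carries nothing further.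

The right side holds one molecule, built on a six-membered ring of five carbons and one sulfur. Two bonds are new there: C4-C5 forms, and C9-S1 forms. C5-S1 drops to a single bond. C8-C9 drops to a single bond, C4-C2 drops to a single bond, and C2-C8 rises to a double bond. C9 now holds the acetate oxygen and S1 on one carbon, and C5 holds S1, C4, the methyl group and the phenyl group, with no hydrogen. The drawing gives C9 and C5 each a defined configuration, as two stereocentres of the ring.

A single level serves throughout, B3LYP-D3(BJ)/def2-SVP in the gas phase, for geometries and harmonic frequencies too; a reaction energy here is the product side's energy less the reactant side's, taken between the separate, relaxed molecules of the two sides; the class is one in which two molecules become one; for the free energies every species is an ideal gas at 1 atm and 298.15 K; the entropy term is minus the temperature times the change of entropy, product side less reactant side, a plus sign for entropy lost.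

This step's reaction energy is -31.8 kcal/mol in electronic energy and -12.7 kcal/mol in free energy: a correction of +19.1 kcal/mol.

By itself the entropy term is +16.2 kcal/mol: of two molecules' translation and rotation only one molecule's is left in the product; what is left of the correction, +2.9 kcal/mol, is zero-point energy and thermal enthalpy.

Leaving the class aside and counting all 30,148 computed steps in which two molecules become one, none larger than 28 non-hydrogen atoms, the corrections have +18.1 kcal/mol as their median, and four in five of them lie from +16.0 kcal/mol to +19.8 kcal/mol; a step of an unknown class can go by the rule by the count of molecules: add 18.1 kcal/mol to its electronic reaction energy, with a margin of 2.1 kcal/mol. That margin comes from the classes counted, most of them cycloadditions, and does not hold for every class: many steps that join two molecules add only about 15 kcal/mol.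

In this one class 160 steps are counted: median correction +17.9 kcal/mol, four fifths of them between +16.9 kcal/mol and +18.9 kcal/mol; this step's own correction lies over that range.

To estimate the reaction energy in free energy of a further step of this class, add 17.9 kcal/mol to its electronic reaction energy and allow a margin of 1.0 kcal/mol (how far that range reaches from its median: at least four in five of the counted steps stay within that margin); both margins are on the correction between the two kinds of energy, neither on the level's own error.

For this step the count of molecules alone leads to -13.7 kcal/mol, the calculation to -12.7 kcal/mol: a gap of 1.0 kcal/mol, inside the count's margin of 2.1 kcal/mol.

The class's rule yields -31.8 kcal/mol plus 17.9 kcal/mol, that is -13.9 kcal/mol, and leaves 1.2 kcal/mol to the computed -12.7 kcal/mol: outside the class's margin of 1.0 kcal/mol; on this step the rule by the count of molecules is the closer of the two.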